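Before any number is trusted, it pays to ask what the drawn structures already say. The furan `CO[c:4]1[cH:1][cH:2]o[cH:7]1` carries a methoxy group on C4. C4 stands between C1 and C7, and the two carbons next to the ring oxygen are C2 and C7. The alkene `O=[N+]([O-])[CH:3]=[CH2:9]` bears its nitro group on C3, while C9 is a plain methylene end. The product `CO[C:4]1=[CH:1][C@@H:2]2O[C@H:7]1[CH2:9][C@H:3]2[N+](=O)[O-]` has C2 joined to C3 and C7 joined to C9, so C2-C3 forms and C7-C9 forms in this step. In the drawing, C2-C1 drops to a single bond, C4-C7 drops to a single bond, C3-C9 drops to a single bond, and C1-C4 rises to a double bond. The nitro-bearing carbon thus ends up beside C2, and the methylene carbon beside C7, the neighbour of the methoxy-bearing C4. At the saddle point the reacting atoms form a ring of six atoms, in the exo arrangement.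

What must be known before a barrier can be quoted at all? The convention comes before anything else: barriers are counted from the separated molecules; unless something else is named they are given in electronic energy, in the gas phase, at B3LYP-D3(BJ)/def2-SVP. The saddle point and the minima on both sides were optimised at B3LYP-D3(BJ)/def2-SVP, and every other level is a single point on those geometries.

How firmly does the barrier hold its value when the level is exchanged? Which exchange shifts it, which way, and by how much? The opening exchange to ask about is that of the basis set alone: going from B3LYP-D3(BJ)/def2-SVP to B3LYP-D3(BJ)/6-31G(d)//B3LYP-D3(BJ)/def2-SVP, in electronic energy in the gas phase, lowers the barrier, counted from the separated molecules, by 1.3 kcal/mol. Next comes another functional with that second basis set: going from B3LYP-D3(BJ)/def2-SVP to M06-2X/6-31G(d)//B3LYP-D3(BJ)/def2-SVP, in electronic energy in the gas phase, moves the barrier, counted from the separated molecules, by 0.3 kcal/mol, which counts as about the same. For the third alternative, going from B3LYP-D3(BJ)/def2-SVP to PBE0-D3(BJ)/def2-TZVP//B3LYP-D3(BJ)/def2-SVP, in electronic energy in the gas phase, lowers the barrier, counted from the separated molecules, by 1.3 kcal/mol. For the fourth, going from B3LYP-D3(BJ)/def2-SVP to ωB97X-D/def2-SVP//B3LYP-D3(BJ)/def2-SVP, in electronic energy in the gas phase, raises the barrier, counted from the separated molecules, by 2.5 kcal/mol.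

A sceptic then asks for the barriers themselves, in the same order of levels, and here they stand side by side: on the geometries optimised at B3LYP-D3(BJ)/def2-SVP, the saddle point's and those of the minima on both sides, the barrier in electronic energy above the separated molecules in the gas phase comes to 8.6 kcal/mol at B3LYP-D3(BJ)/def2-SVP, 7.3 kcal/mol at B3LYP-D3(BJ)/6-31G(d), 8.9 kcal/mol at M06-2X/6-31G(d), 7.3 kcal/mol at PBE0-D3(BJ)/def2-TZVP and 11.1 kcal/mol at ωB97X-D/def2-SVP.

What does the step release once both new bonds are in place? At the geometry's own level the calculation finds a -18.8 kcal/mol reaction energy in electronic energy between the separate, relaxed molecules of the two sides at B3LYP-D3(BJ)/def2-SVP in the gas phase. With the second basis set the result is a -20.9 kcal/mol reaction energy in electronic energy between the separate, relaxed molecules of the two sides at B3LYP-D3(BJ)/6-31G(d)//B3LYP-D3(BJ)/def2-SVP in the gas phase. The next single point yields a -25.3 kcal/mol reaction energy in electronic energy between the separate, relaxed molecules of the two sides at M06-2X/6-31G(d)//B3LYP-D3(BJ)/def2-SVP in the gas phase. Then comes a -24.9 kcal/mol reaction energy in electronic energy between the separate, relaxed molecules of the two sides at PBE0-D3(BJ)/def2-TZVP//B3LYP-D3(BJ)/def2-SVP in the gas phase. The remaining entry is a -24.9 kcal/mol reaction energy in electronic energy between the separate, relaxed molecules of the two sides at ωB97X-D/def2-SVP//B3LYP-D3(BJ)/def2-SVP in the gas phase.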